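I begin with what the forecaster could see. It had the two structures, the list of bonds that change, the level of theory and the medium. It had no number from the calculation.

I read the structures myself. The reactant is `C[C:8](=[N:5]\N)/[C:2](C)=[CH:4]/C`. Four atoms carry the change: C4, C2, C8, N5. C4 bears a methyl group and one hydrogen. C2 and C8 each bear a methyl group. N5 bears an amino group. The product is `C[C:8]1=[C:2](C)[C@@H:4](C)[N:5]1N`. C4-N5 forms, so a ring of four atoms closes. C2-C4 drops to a single bond. C8-C2 rises to a double bond. C8-N5 drops to a single bond. I commit to that bookkeeping and move on.

Now the forecast. The forecaster pictured a ring closure of the conjugated chain through its two ends. It reasoned that the small ring would be costly and that conjugation would be given up on the way. It expected the product to lie above the reactant, so the transition state should look like the product. The forecaster thought the forming bond would therefore already be rather short at that point. It argued that a bond from carbon to nitrogen should be shorter there than an all-carbon one would be. The forecaster judged that the three methyl groups would add to the cost of bringing the ends near each other. It expected the methyl group on C4 to have to turn past the nitrogen that bears the amino group. The amino group might shift things slightly, in the forecaster's view. From all this the forecaster concluded on a barrier, a length for the forming bond and a late transition state.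

Next, the calculation. I ask about geometry at the saddle point. The calculation gives C4-N5 measuring 2.03 Å at the transition state, and the closed ring has C4-N5 measuring 1.51 Å at the product end of the path. How far along is the bonding? A convention is needed: by bond order is meant the Wiberg bond order in the IAO basis, by charge the IAO charge, at B3LYP-D3(BJ)/def2-SVP. On that scale the calculation gives a C4-N5 bond order of 0.54 at the transition state. The old double bond of the chain shows a C2-C4 bond order of 1.25. The middle bond shows a C8-C2 bond order of 1.50, and the bond to nitrogen shows a C8-N5 bond order of 1.30. As for the route itself, the path has a single stage.

Now I need energies. One convention for them: unless something else is named, an energy here is an electronic energy at M06-2X/def2-TZVP on geometries from B3LYP-D3(BJ)/def2-SVP in the gas phase, and a barrier is counted from the minimum at the reactant end of the path. The calculation gives a 39.8 kcal/mol barrier in electronic energy above the minimum at the reactant end of the path at M06-2X/def2-TZVP//B3LYP-D3(BJ)/def2-SVP in the gas phase. For the whole step it gives a reaction energy of 15.6 kcal/mol in electronic energy between the minima at the two ends of the path at M06-2X/def2-TZVP//B3LYP-D3(BJ)/def2-SVP in the gas phase.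

Item by item, then. On the forming bond: the blind forecast of 1.98 Å for C4-N5 at the transition state came out 0.05 Å too short, which counts as a hit. On the place of the saddle point along the path: the blind forecast that the transition state would be late does not hold: the transition state is central. On the height of the climb: the blind forecast of 42.0 kcal/mol for the barrier in electronic energy above the minimum at the reactant end of the path at M06-2X/def2-TZVP//B3LYP-D3(BJ)/def2-SVP in the gas phase came out 2.2 kcal/mol too high.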